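What can you say about the barrier of a rearrangement before anything is computed for the molecule itself? Start with the drawings. The reactant is `[H]/[N:1]=[C:6]([C:5](N)=O)/[CH:3]=[CH:9]/O`, and the product is `N[C:5](=O)[CH:9](O)[CH:3]=[C:6]=[NH:1]`. Look at C5, the carbon of the amide group. In the reactant it hangs on C6, the imine carbon that also carries N1. In the product it hangs on C9, the carbon that bears the hydroxyl group. Which bonds must change, then? C5-C9 forms and C5-C6 breaks. The amide group walks from one end of the three-carbon chain C6, C3, C9 to the other. The rest you read off the lines as drawn: C6-C3 rises to a double bond, C9-C3 drops to a single bond, and the product shows N1, C6 and C3 as a cumulated pair of double bonds. At the saddle point, four of the five labelled atoms form a ring, namely C5, C6, C3 and C9, while N1 stays outside it.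

Now you look for relatives. What makes a reaction a relative of this one?

What makes these reactions one class: C5-C9 forms, C5-C6 breaks, and C6-C3 and C6-N1 and C9-C3 change their bond order; one reactant molecule; the RGD1 data set, computed anew at B3LYP-D3(BJ)/def2-SVP. Nothing else is shared by rule. The numbers of the class are counted over 55 of the reactions of this class from the RGD1 data set that we have computed anew, each with a path of our own that joins its two ends.

Begin with geometry. How stretched are the two bonds to the migrating carbon at such saddle points? For the forming bond, the collection has a median C5-C9 length of 1.96 Å at the transition states of the class, framed by a 10th-percentile C5-C9 length of 1.73 Å and a 90th-percentile C5-C9 length of 2.38 Å. For the breaking bond it has a median C5-C6 length of 1.94 Å. What does that give for our molecule? For the forming bond, the class card's estimate of 1.95 Å for C5-C9 at the transition state, made without this reaction, came out 0.21 Å too short. For the breaking bond, the class card's estimate of 1.94 Å for C5-C6 at the transition state, made without this reaction, came out 0.13 Å too short. You can set the two computed lengths of this saddle point side by side: C5-C6 at the transition state, 2.07 Å, is shorter than C5-C9, 2.16 Å. Where on the path does it lie? According to the calculation, the transition state is central.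

Only now do you turn to energies, and you need a convention for them: what follows is electronic energy at ωB97M-V/def2-TZVP on geometries from B3LYP-D3(BJ)/def2-SVP in the gas phase wherever nothing else is named, with each barrier counted from the minimum at the reactant end of the path. How high do the relatives climb? Your anchor is a median barrier of the class of 66.0 kcal/mol in electronic energy above the minimum at the reactant end of the path. Toward the top of the spread stands a 90th-percentile barrier of the class of 89.3 kcal/mol. And for this molecule? Here the class card's estimate of 65.7 kcal/mol for the barrier in electronic energy above the minimum at the reactant end of the path at ωB97M-V/def2-TZVP//B3LYP-D3(BJ)/def2-SVP in the gas phase, made without this reaction, came out 10.1 kcal/mol too low. How good is such an estimate across the collection? The test yields a mean absolute error of 13.1 kcal/mol for the card's own estimate of the barrier in electronic energy (the median of the other members), each member left out in turn. What did the optimised path itself deliver? For the amide shift in this molecule the calculation finds a barrier of 75.8 kcal/mol in electronic energy above the minimum at the reactant end of the path at ωB97M-V/def2-TZVP//B3LYP-D3(BJ)/def2-SVP in the gas phase. From one end of that path to the other, you have a reaction energy of 9.4 kcal/mol in electronic energy between the minima at the two ends of the path at ωB97M-V/def2-TZVP//B3LYP-D3(BJ)/def2-SVP in the gas phase.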